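Which groups stand at the reacting atoms in `Clc1ccccc1[C:8]#[N+:4][O-:3].FC(F)(F)[C:6]#[C:1]C(F)(F)F>>FC(F)(F)[c:6]1[c:8](-c2ccccc2Cl)[n:4][o:3][c:1]1C(F)(F)F`? C8 carries a chlorophenyl ring and is joined to N4, and N4 is joined to O3. C6 and C1 are the two ends of a triple bond, and each bears a trifluoromethyl group. As drawn, from left to right, this step is a 1,3-dipolar cycloaddition of a nitrile oxide to an alkyne. Two bonds form, C8-C6 and O3-C1, and the reacting atoms make a ring of five atoms at the transition state.

How high should the climb be? The forecaster reasoned that the two trifluoromethyl groups would pull electron density from C6 and C1 and would make the triple bond a good acceptor. That should narrow the frontier orbital gap and should lower the barrier. The forecaster expected the chlorophenyl group to twist as C8 bent away from linear, and it expected that group to meet the trifluoromethyl group landing on C6 at some cost. The forecaster judged that these effects would pull against each other.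

How much energy should the step release? The forecaster reasoned that a carbon-carbon pi bond and a carbon-nitrogen pi bond would become two strong sigma bonds, and it reasoned that the new ring would add a further gain. It expected the neighbouring aryl and trifluoromethyl groups on the product ring to trim this somewhat.

So how high is the saddle point? The setting, unless another is named: electronic energy, ωB97M-V/def2-TZVP//B3LYP-D3(BJ)/def2-SVP, the gas phase, with a barrier measured from the separated molecules. The calculation gives a 7.9 kcal/mol barrier in electronic energy above the separated molecules at ωB97M-V/def2-TZVP//B3LYP-D3(BJ)/def2-SVP in the gas phase. The blind forecast of 12.0 kcal/mol for the barrier in electronic energy above the separated molecules at ωB97M-V/def2-TZVP//B3LYP-D3(BJ)/def2-SVP in the gas phase turned out 4.1 kcal/mol too high.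

What happens to that figure as the kind of energy changes? Adding the vibrational ground state leads to an 8.3 kcal/mol barrier in electronic energy with zero-point energy above the separated molecules at ωB97M-V/def2-TZVP//B3LYP-D3(BJ)/def2-SVP in the gas phase. At B3LYP-D3(BJ)/def2-SVP in the gas phase, electronic energy with zero-point energy in place of electronic energy moves the barrier, counted from the separated molecules, by 0.4 kcal/mol: the two values count as about the same. The next quantity along the series is an 8.0 kcal/mol barrier in enthalpy above the separated molecules at ωB97M-V/def2-TZVP//B3LYP-D3(BJ)/def2-SVP in the gas phase. At B3LYP-D3(BJ)/def2-SVP in the gas phase, enthalpy in place of electronic energy moves the barrier, counted from the separated molecules, by 0.1 kcal/mol: the two values count as about the same.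

The free energy of activation is the difference in Gibbs free energy between the saddle point and the separated reactants at a given temperature and standard state. On this footing the saddle point carries a 21.8 kcal/mol barrier in free energy (harmonic, 1 atm) above the separated molecules at ωB97M-V/def2-TZVP//B3LYP-D3(BJ)/def2-SVP in the gas phase. At B3LYP-D3(BJ)/def2-SVP in the gas phase, free energy (harmonic, 1 atm) in place of electronic energy raises the barrier, counted from the separated molecules, by 13.9 kcal/mol. Another treatment of the vibrations yields a 22.5 kcal/mol barrier in free energy (low modes after Grimme, 1 atm) above the separated molecules at ωB97M-V/def2-TZVP//B3LYP-D3(BJ)/def2-SVP in the gas phase. Another standard state yields a 19.9 kcal/mol barrier in free energy (harmonic, 1 M) above the separated molecules at ωB97M-V/def2-TZVP//B3LYP-D3(BJ)/def2-SVP in the gas phase. The last combination in this series is a 20.6 kcal/mol barrier in free energy (low modes after Grimme, 1 M) above the separated molecules at ωB97M-V/def2-TZVP//B3LYP-D3(BJ)/def2-SVP in the gas phase.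

What do other levels make of the same geometries? The barrier in electronic energy above the separated molecules in the gas phase, always with the saddle point and the minima on both sides as optimised at B3LYP-D3(BJ)/def2-SVP, comes to 4.4 kcal/mol at B3LYP-D3(BJ)/def2-SVP, 8.5 kcal/mol at B3LYP-D3(BJ)/def2-TZVP, 8.3 kcal/mol at M06-2X/6-311+G(d,p) and 7.9 kcal/mol at ωB97M-V/def2-TZVP. From B3LYP-D3(BJ)/def2-SVP to B3LYP-D3(BJ)/def2-TZVP//B3LYP-D3(BJ)/def2-SVP the barrier, counted from the separated molecules, rises by 4.1 kcal/mol; both barriers are in electronic energy in the gas phase. From B3LYP-D3(BJ)/def2-SVP to M06-2X/6-311+G(d,p)//B3LYP-D3(BJ)/def2-SVP the barrier, counted from the separated molecules, rises by 3.9 kcal/mol; both barriers are in electronic energy in the gas phase.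

Where does the step lead? The geometry's own level has a reaction energy of -75.7 kcal/mol in electronic energy between the minima at the two ends of the path at B3LYP-D3(BJ)/def2-SVP in the gas phase. The path ends with a reaction energy of -82.5 kcal/mol in electronic energy between the minima at the two ends of the path at ωB97M-V/def2-TZVP//B3LYP-D3(BJ)/def2-SVP in the gas phase. The two sides show a reaction energy of -87.9 kcal/mol in electronic energy between the separate, relaxed molecules of the two sides at ωB97M-V/def2-TZVP//B3LYP-D3(BJ)/def2-SVP in the gas phase. The blind forecast of -62.0 kcal/mol for the reaction energy in electronic energy between the separate, relaxed molecules of the two sides at ωB97M-V/def2-TZVP//B3LYP-D3(BJ)/def2-SVP in the gas phase turned out 25.9 kcal/mol too high.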